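You asked which bonds form and break in this step, and the drawing answers it: `[CuH:1]<-1<-2(<-[P](CC[P]2(C(C)C)C(C)C)(C(C)C)C(C)C)<-[CH2:2]=[CH:4]1CCN1C(/C(=C/NC(C)(C)C)C(c2c1c(ccc2)C)=O)=O>>[Cu:1]<-1(<-[P](C(C)C)(CC[P]1(C(C)C)C(C)C)C(C)C)[CH2:2][CH2:4]CCN1C(=O)/C(C(=O)c2c1c(ccc2)C)=C/NC(C)(C)C`

By the drawing, C4-H1 forms, and Cu1-H1 and Cu1-C4 break. Now read what sits on the metal. The ligands on Cu1 at the start include bis(diisopropylphosphino)ethane. That ligand grips Cu1 through both of its phosphorus atoms. Cu1 also holds H1 as a hydride and holds the alkene C2-C4 side-on. C2 is the end carbon of that alkene, and C4 is the inner one. C4 carries a chain that ends at the amide nitrogen of a fused ring system, and this system bears a benzene ring with a methyl group, carbonyl groups and an enamine with a tert-butyl group.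

The step is the shift of a hydride from copper to the inner carbon of a bound alkene. In the drawn end, Cu1 keeps both phosphorus atoms and stays on C2 as a copper alkyl, and C4 has become a saturated carbon that holds the former H1.

Which end of the alkene takes H1, then? The direction of addition was set by the drawing and not chosen by the calculation, and the direction that puts Cu1 on C4 is not part of this account. Could the enamine or a carbonyl group take H1 instead? No other reactive group of the molecule was tested. Which spin state do the points carry? All three points were computed as singlets.

The neural network potential OrbMol v2 gave energies and structures; the potential was trained to reproduce ωB97M-V/def2-TZVPD, and a small network, taught at that level on copper hydride insertions that leave copper on the inner carbon and on like steps at other metals, but on none that leave copper on the end carbon, corrected both geometries and energies.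

Turn to the shape, beginning with the hydride. At the start Cu1-H1 is 1.60 Å, at the saddle point 1.62 Å. How does the contact between Cu1 and C4 go? At the start Cu1-C4 is 2.17 Å, at the saddle point 2.10 Å. And the bond H1 is heading for? At the saddle point C4-H1 is 1.65 Å. What of the alkene? C4-C2 is 1.36 Å at the start and 1.42 Å at the saddle. Can we follow these lengths to the end? Bond lengths at the end are not given, as too few were checked.

Last come the energies. The zero is the starting form, in gas-phase electronic energy. The step passes over a 9.9 kcal/mol barrier. The path was followed from one initial conformer. Where does it land? The second minimum sits 11.5 kcal/mol below the first. What do these energies leave out? Zero-point energy is missing from the electronic energies, while a hydrogen moves in this step.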